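For the bonds to make and break, read the labels in `CC/[CH:1]=[N+:8](/C)[CH2-:6].c1ccc([C:4]#[CH:7])nc1>>CC[C@H:1]1[N:8](C)[CH2:6][CH:7]=[C:4]1c1ccccn1`. As drawn, from left to right, this step is a 1,3-dipolar cycloaddition of an azomethine ylide to an alkyne.

Two bonds have to be made: C1-C4 and C6-C7. No atom leaves its partner anywhere in the drawing. C1-N8 drops to a single bond. C4-C7 is a triple bond in the alkyne and a double bond in the product.

On the left stand two molecules. The ylide has a reacting chain of three atoms: C1, N8 and C6. C1 carries an ethyl group and one hydrogen and is double-bonded to N8. N8 carries a methyl group and a formal positive charge. C6 is a methylene end with the formal negative charge. The alkyne is an ethynylpyridine. C7 is its terminal carbon, with one hydrogen. C4 is joined to the pyridine ring, at the carbon next to the ring nitrogen.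

On the right stands one neutral molecule, a dihydropyrrole, whose ring of five atoms runs C1, C4, C7, C6, N8. C1 is now a stereocentre, drawn with one definite configuration. N8 is an amine nitrogen with no formal charge.

Only the level of the energy changes: the geometries are those of B3LYP-D3(BJ)/def2-SVP; electronic energies in the gas phase are used throughout; a reaction energy is the difference between the separate, relaxed molecules of the two sides.

For this step the calculation gives a reaction energy of -89.2 kcal/mol at B3LYP-D3(BJ)/def2-SVP and of -80.0 kcal/mol at B3LYP-D3(BJ)/def2-TZVP; that is a shift of +9.2 kcal/mol.

Over 482 counted steps of this class, shifts run from +5.8 kcal/mol to +8.2 kcal/mol in eight cases of ten, with a median of +7.2 kcal/mol; this step is among those counted and lies over that span.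

With a further step of this class in hand, its reaction energy at B3LYP-D3(BJ)/def2-SVP plus 7.2 kcal/mol stands for the one at B3LYP-D3(BJ)/def2-TZVP, give or take 1.4 kcal/mol (how far the span above reaches from its median); what the margin covers is the shift's spread among the counted steps, not the error of either level.

On this step: -89.2 kcal/mol plus 7.2 kcal/mol gives -82.0 kcal/mol; the calculation at B3LYP-D3(BJ)/def2-TZVP has -80.0 kcal/mol, a gap of 2.0 kcal/mol, outside the margin.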